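`C[N:1]=[O:4].C[O:6][N:5](C)[NH2:9]`

Six reacting atoms make up the ring at the saddle point: N1, O4, H9, N9, N5 and O6. As drawn, the step starts from `C[N:1]=[O:4]` and `C[O:6][N:5](C)[NH2:9]` and ends at `C[O:6][N:1](C)[OH:4]` and `[H]/[N:9]=[N:5]/C`. To a chemist who makes things, this is one molecule handing a methoxy group and a hydrogen to the other. The methoxy oxygen O6 leaves N5 and ends up on N1, while H9 leaves N9 and ends up on O4. The bonds O6-N1 and H9-O4 form; N9-H9 and N5-O6 break. N1-O4 drops to a single bond, and N5-N9 rises to a double bond.

The saddle point and the minima on both sides were optimised at B3LYP-D3(BJ)/def2-SVP, the geometry's own level. The two other levels, B3LYP/def2-SVP and M06-2X/def2-TZVP, are single points on those geometries. I want to see the level written beside every number for this step. How high is the barrier at each of the three? And what does each give for the reaction energy?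

What follows is electronic energy at B3LYP-D3(BJ)/def2-SVP in the gas phase wherever nothing else is named, with each barrier counted from the separated molecules. For the geometry's own level, the calculation gives a barrier of 15.6 kcal/mol in electronic energy above the separated molecules at B3LYP-D3(BJ)/def2-SVP in the gas phase. Next comes a barrier of 21.8 kcal/mol in electronic energy above the separated molecules at B3LYP/def2-SVP//B3LYP-D3(BJ)/def2-SVP in the gas phase. After that stands a barrier of 31.6 kcal/mol in electronic energy above the separated molecules at M06-2X/def2-TZVP//B3LYP-D3(BJ)/def2-SVP in the gas phase.

Now the reaction energies, in the same order of levels. The geometry's own level gives a reaction energy of -6.4 kcal/mol in electronic energy between the separate, relaxed molecules of the two sides at B3LYP-D3(BJ)/def2-SVP in the gas phase. Next in line is a reaction energy of -6.7 kcal/mol in electronic energy between the separate, relaxed molecules of the two sides at B3LYP/def2-SVP//B3LYP-D3(BJ)/def2-SVP in the gas phase. The third of the set is a reaction energy of -9.4 kcal/mol in electronic energy between the separate, relaxed molecules of the two sides at M06-2X/def2-TZVP//B3LYP-D3(BJ)/def2-SVP in the gas phase.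

Back to the barrier, with each of the two other levels set beside the geometry's own, in that order again. In electronic energy in the gas phase, the change from B3LYP-D3(BJ)/def2-SVP to B3LYP/def2-SVP//B3LYP-D3(BJ)/def2-SVP raises the barrier, counted from the separated molecules, by 6.2 kcal/mol. In electronic energy in the gas phase, the change from B3LYP-D3(BJ)/def2-SVP to M06-2X/def2-TZVP//B3LYP-D3(BJ)/def2-SVP raises the barrier, counted from the separated molecules, by 16.0 kcal/mol.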